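The bonds to be made and broken can be read off the drawn reaction `C[O:7][C:6]Cl.CC(C)(C)[SiH:3](C)C>>CC(C)(C)[Si:3](C)(C)[C@@H:6](Cl)[O:7]C`: C6-Si3 forms, C6-H3 forms and Si3-H3 breaks. The step drawn here, read from left to right, is an insertion of a singlet carbene into the Si-H bond of a hydrosilane. The reactant side holds two neutral molecules. One of them, `C[O:7][C:6]Cl`, is chloro(methoxy)carbene, and its carbon C6 is the carbene centre, drawn with two bonds and with no hydrogen. The methoxy group is bound to that centre through its oxygen O7. The other, `C[SiH:3](C)C(C)(C)C`, is tert-butyldimethylsilane, in which Si3 carries a tert-butyl group, two methyl groups and the hydrogen H3. H3 is the one hydrogen on silicon in this molecule; every other hydrogen of the silane is bound to carbon. The product side holds one molecule, `C[O:7][C@H:6](Cl)[Si:3](C)(C)C(C)(C)C`, which is tert-butyl[chloro(methoxy)methyl]dimethylsilane. The two atoms of the silane's reacting bond are bound to the same carbon here: C6 has four bonds, to Si3, to the former H3, to chlorine and to O7. Si3 has C6 in the position that H3 occupies in the silane. The four substituents on C6 are all different, so C6 is a stereocentre, and the drawing gives it one configuration. For both reaction energies the reactant side's energy is taken off the product side's: a difference between the separate, relaxed molecules of the two sides; the class is one in which two molecules become one; geometries, harmonic frequencies and energies are all computed at B3LYP-D3(BJ)/def2-SVP in the gas phase. The correction of this step is +4.5 kcal/mol: its reaction energy is -66.8 kcal/mol in electronic energy and -62.3 kcal/mol with zero-point energy. Zero-point energy is what vibrations hold even at absolute zero, and the correction is its change from the reactant side to the product side; two molecules end as one, so free motion has turned into further vibrations, and the product side holds more zero-point energy. Over 30,156 computed steps of every class in which two molecules become one (up to 28 non-hydrogen atoms), the corrections centre on a median of +4.5 kcal/mol, with four in five between +3.4 kcal/mol and +5.6 kcal/mol; without a class to go by, the rule by the count of molecules gives the estimate: the electronic reaction energy plus 4.5 kcal/mol, with a margin of 1.1 kcal/mol. That margin comes from the classes counted, most of them cycloadditions, and holds less often outside them. Within the class, over 41 counted steps, the correction has its median at +5.0 kcal/mol; +4.6 kcal/mol to +5.6 kcal/mol holds four of five; this step's own correction lies under that range. The class's rule gives a further step's reaction energy with zero-point energy as its electronic reaction energy plus 5.0 kcal/mol, and its margin is 0.6 kcal/mol, that range's farthest reach from its median, which covers at least four in five of the counted steps; it is the correction's spread that the margin measures: how accurate the reaction energy is at this level is another matter. For this step the estimate by the count of molecules, -62.3 kcal/mol, meets the computed value to the tenth. With the class's median instead, -66.8 kcal/mol plus 5.0 kcal/mol makes -61.8 kcal/mol, 0.5 kcal/mol away from the computed -62.3 kcal/mol, inside the class's margin of 0.6 kcal/mol; of the two the rule by the count of molecules lands nearer; since the class's margin is the longer side of the class's range, a step beyond the end nearer the median can still lie inside that margin.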